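The bonds to be made and broken can be read from this scheme: `C[C@@:8]1(c2cccc(F)c2)[CH:6]=[CH:7][O:9]1>>C/[C:8](c1cccc(F)c1)=[CH:6]/[CH:7]=[O:9]`. O9-C8 breaks, and it is the only bond on the scheme that is lost outright. No bond forms between atoms that were apart on the left. The other changes are changes of order: O9-C7 rises to a double bond, C6-C8 rises to a double bond, and C7-C6 drops to a single bond.

Now the structures, the way I read any scheme at my desk. One molecule goes in and one comes out, with the same atoms, and no reagent is drawn. On the left stands a four-membered ring of three carbons and one oxygen, and that ring holds one double bond. C8 is bonded to O9 and C6, and it also carries a methyl group and a fluorophenyl group with the fluorine meta to C8. That makes four different groups on C8 on the left, and three neighbours on the right. C6 and C7 each carry one hydrogen on both sides of the arrow. On the right the ring is gone, and the atoms run as an open chain from C8 through C6 and C7 to O9, with an aldehyde at the oxygen end.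

As drawn, from left to right, this step is a four-electron ring opening of a 2H-oxete.

Anyone who wants to make or handle this ring has a few plain questions. How high is the barrier to breaking the ring open? Where along the path does the transition state stand? Do the bonds change in one stage, or in more than one? And where does the open chain lie in energy against the ring?

For the numbers that come, the level is B3LYP-D3(BJ)/def2-SVP in the gas phase and the energies are given in electronic energy, unless something else is named; a barrier is counted from the minimum at the reactant end of the path. For the bonds, charges are IAO charges and bond orders are Wiberg bond orders in the IAO basis.

I keep my eye on O9-C8 along the path. It is the ring bond, the one that has to go. Take the summit of the path and look at that bond there.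

At 68% of the stretch of the path in which the bonds change the electronic energy at B3LYP-D3(BJ)/def2-SVP in the gas phase is 21.8 kcal/mol above the minimum at the reactant end of the path, with O9-C8 at 2.08 Å (bond order 0.41).

Next I want to know where this summit stands in the whole change. The transition state lies at 68% of the stretch of the path in which the bonds change, and judged by how far the bond changes have come, the transition state is central.

How high is the summit, then? The barrier comes out as a 21.8 kcal/mol barrier in electronic energy above the minimum at the reactant end of the path at B3LYP-D3(BJ)/def2-SVP in the gas phase. Right beside it stands a 26.4 kcal/mol barrier in electronic energy above the minimum at the reactant end of the path at ωB97M-V/def2-TZVP//B3LYP-D3(BJ)/def2-SVP in the gas phase.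

The ring bond has one more mark worth reading. O9-C8 reaches half of its change at 61% of the stretch of the path in which the bonds change.

That leaves the question of stages. Along the path the bonds change in one stage.

Now to the other side of the summit. O9-C8 is again the bond to read.

At 98% of the stretch of the path in which the bonds change the electronic energy at B3LYP-D3(BJ)/def2-SVP in the gas phase is 15.0 kcal/mol above the minimum at the reactant end of the path, with O9-C8 at 2.30 Å (bond order 0.13). At 98% of that stretch the path is not yet at its end: the energy there lies 40.9 kcal/mol above the minimum at the product end of the path. The calculation has a reaction energy in electronic energy between the minima at the two ends of the path at B3LYP-D3(BJ)/def2-SVP in the gas phase that comes to -25.9 kcal/mol.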